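The bonds to be made and broken can be read from the labels in the drawing: `FC(F)(F)c1cccc[n:6]1.FC(F)(F)[C:8](=[O:1])[O:5][OH:9]>>FC(F)(F)c1cccc[n+:6]1[O-:9].FC(F)(F)[C:8]([OH:1])=[O:5]`. The step drawn here, read from left to right, is an oxidation of a pyridine at nitrogen to its N-oxide by a peracid. N6-O9 and H9-O1 have to be made, and O9-H9 and O9-O5 have to be broken.

The pyridine is a six-membered ring with N6 as its one nitrogen. N6 is bonded to two ring carbons and carries no hydrogen, no formal charge and no oxygen. One of those two ring carbons bears a trifluoromethyl group, which places that group directly beside the reacting nitrogen. The peracid is an open chain. C8 bears another trifluoromethyl group, a double bond to O1 and a single bond to O5. O5 is joined to O9 by a single bond, the peroxide link, and O9 ends the chain with its hydrogen, H9.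

O9 is the oxygen that has to reach N6: it gives up both of its bonds, O9-O5 and O9-H9, and takes N6-O9 as its new bond. H9 forms its new bond to O1. At the carbon, C8-O1 drops to a single bond and O5-C8 rises to a double bond.

On the product side, N6 bears a formal positive charge and O9 a formal negative charge, which makes the new N-oxide. The second product is a carboxylic acid with O1 as its hydroxyl oxygen and O5 as its carbonyl oxygen.

In this class two molecules meet at the saddle point; its barriers here are measured from the separated molecules, at B3LYP-D3(BJ)/def2-SVP, on that level's own geometries and harmonic frequencies, each gas ideal at 1 atm, 298.15 K. To reach a free energy of activation the electronic barrier is corrected for zero-point energy, for thermal enthalpy and, through minus the temperature times its change, for entropy. +11.3 kcal/mol: that is the correction of this step, whose barrier is 8.2 kcal/mol in electronic energy and 19.5 kcal/mol in free energy. The entropy term alone comes to +11.4 kcal/mol: at the saddle point two molecules move as one unit, and free motion has turned into vibration. The corrections of 58 counted steps of the class have a median of +10.2 kcal/mol; four fifths lie from +9.7 kcal/mol to +12.4 kcal/mol; the step told here lies inside that range. On a further step of the class add 10.2 kcal/mol to the electronic barrier and keep a margin of 2.2 kcal/mol: that held in at least four of five counted steps. Checked on this step itself: 18.4 kcal/mol from the rule, 19.5 kcal/mol from the calculation, a distance of 1.1 kcal/mol, inside the margin. With the geometries unchanged, a better level, ωB97M-V/def2-TZVP, gives this step an electronic barrier of 19.0 kcal/mol.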